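The forecaster saw two drawn molecules, the product, and the list of bonds that change. It saw no geometry, no energy, no bond order and no charge from any calculation. The reaction as given is `C[CH:9]=[CH2:3].CC[C:4](=O)[C:5]#N>>CC[C:4](=O)[CH2:3][CH:9](C)[C:5]#N`.

Which molecule carries which reacting atom? Partner A is `CC[C:4](=O)[C:5]#N`, which bears C4 and C5, and partner B is `[CH2:3]=[CH:9]C`, which bears C3 and C9. In partner A the carbonyl carbon C4 is joined directly to the cyano carbon C5. In partner B the methylene end is C3, and C9 bears the methyl group.

What has to happen to these atoms? C4-C5 breaks. C3-C4 forms, and C9-C5 forms as well. The acyl group thus ends on the terminal carbon of the alkene and the cyano group on the carbon next to it. The four reacting atoms make up a ring of four atoms at the transition state.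

How did the forecaster get from this to a barrier? The forecaster reasoned that a ring of four centres is an electronically unfavourable arrangement for a thermal one-step path, so it expected a costly climb. The forecaster thought that the polarised acyl cyanide would ease the climb somewhat. It reasoned that the gas phase would offer nothing to stabilise the developing acylium and cyanide character, so the barrier should stay where that first argument had put it.

What did it expect of the geometry? The forecaster reasoned that the methyl group on C9 would support positive charge there, so that the acyl carbon should engage C3 ahead of everything else. It expected C3-C4 to have the length it thought usual for a forming carbon-carbon bond in a polar saddle point of four centres. The forecaster pictured C4-C5 as stretched clearly beyond its starting length. The forecaster judged bond making and bond breaking to be about equally advanced with the third bond trailing, and it therefore guessed a central transition state.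

Now the calculated structure, beginning with the new bond to the acyl carbon. The optimised saddle point has C3-C4 at 1.69 Å at the transition state, against C3-C4 at 1.53 Å at the product end of the path. The blind forecast of 2.05 Å for C3-C4 at the transition state came out 0.36 Å too long.

How far has the acyl-cyano bond been pulled apart? It starts with C4-C5 at 1.49 Å at the reactant end of the path, and the saddle point shows C4-C5 at 1.79 Å at the transition state. On this distance, the forecast of 1.95 Å for C4-C5 came out 0.16 Å too long.

Where is the cyano carbon relative to C9? The same structure has C9-C5 at 2.15 Å; in the product the calculation finds C9-C5 at 1.47 Å at the product end of the path.

How high is the saddle point? A word on conventions comes with the question: what follows is electronic energy at ωB97M-V/def2-TZVP on geometries from B3LYP-D3(BJ)/def2-SVP in the gas phase wherever nothing else is named, with each barrier counted from the complex of the two partners. Computed in this way, the step has a 53.3 kcal/mol barrier in electronic energy above the complex of the two partners at ωB97M-V/def2-TZVP//B3LYP-D3(BJ)/def2-SVP in the gas phase. The blind forecast of 48.0 kcal/mol for the barrier in electronic energy above the complex of the two partners at ωB97M-V/def2-TZVP//B3LYP-D3(BJ)/def2-SVP in the gas phase came out 5.3 kcal/mol too low.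

What does the product give back? The path ends with a reaction energy in electronic energy between the minima at the two ends of the path at ωB97M-V/def2-TZVP//B3LYP-D3(BJ)/def2-SVP in the gas phase that comes to -27.7 kcal/mol.

How far along are the bonds when the top is reached? For this question, bond orders are Wiberg bond orders in the IAO basis and charges are IAO charges, at B3LYP-D3(BJ)/def2-SVP. Bond by bond, C3-C4 stands at 73% of its change in bond order at the transition state, C4-C5 stands at 40% of its change in bond order, and C9-C5 stands at 25% of its change in bond order. The making of C3-C4 thus runs further ahead of the breaking of C4-C5 than in the forecast, which had them about equally advanced. Over the set, the three forming and breaking bonds have made 46% of their change in bond order on average. As to the place of the saddle point on the path, the blind forecast that the transition state would be central holds: the saddle point is central.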